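What happens to the atoms in this step, and what barrier does it have?

Take the reaction as drawn, `C[C:8]#[N+:1][CH2-:9].C[C:5](C1CCC1)=[CH2:7]>>C[C:8]1=[N:1][CH2:9][C@@:5](C)(C2CCC2)[CH2:7]1`: a methyl group sits on C8 of the left-hand molecule, C9 is a bare methylene end with the formal negative charge, and N1 between them has the formal positive charge. The step drawn here, read from left to right, is a 1,3-dipolar cycloaddition of a nitrile ylide to an alkene. In the alkene, C7 is a terminal methylene, and C5 carries a methyl group and a cyclobutyl ring. C8 and C9 are the two ends of the ylide, and C7 and C5 are the two ends of the alkene double bond. Two bonds form: C8-C7 and C9-C5. The C7-C5 double bond drops to a single bond. The carbon-nitrogen triple bond of the ylide is drawn as a double bond in the product, which has no formal charges. New in the product is a five-membered ring with one nitrogen: C8 now bears its methyl group, a double bond to N1, and C7, while C5 is a quaternary carbon with C7, C9, methyl and cyclobutyl on it.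

Electronic energies in the gas phase, barriers from the separated molecules; both levels on geometries from B3LYP-D3(BJ)/def2-SVP. The barrier of this step: 9.9 kcal/mol at M06-2X/def2-TZVP; 9.4 kcal/mol at ωB97M-V/def2-TZVP; the move, -0.5 kcal/mol. Its class, 250 steps computed alike, has a median of -0.2 kcal/mol for that change, with eight of ten from -0.5 kcal/mol to +0.1 kcal/mol: this step lies at the lower edge of that span. At -0.2 kcal/mol the class's median move adds little, so the allowance matters most; the barrier at ωB97M-V/def2-TZVP of a next step computed alike is estimated by its barrier at M06-2X/def2-TZVP with the class's median added, give or take 0.3 kcal/mol: of the steps counted, eight of ten or more bear that out. Left as it stands, this step's 9.9 kcal/mol at M06-2X/def2-TZVP lies 0.5 kcal/mol from its barrier at ωB97M-V/def2-TZVP; the sum comes to 9.7 kcal/mol with the median, 0.3 kcal/mol away: within the allowance. This step belongs to the 250 steps counted.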